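`c1ccc([N-:4][N+:9]#[CH:8])cc1.c1coc([C:6]#[N:5])n1`

Notes to self, one step, read from the drawing. At the reactant end there are two separate molecules: C8 and N5 belong to different partners, and so do N4 and C6. The reaction as drawn: `c1ccc([N-:4][N+:9]#[CH:8])cc1.c1coc([C:6]#[N:5])n1>>c1ccc(-[n:4]2[n:9][cH:8][n:5][c:6]2-c2ncco2)cc1`.

The step drawn here, read from left to right, is a 1,3-dipolar cycloaddition of a nitrile imine to a nitrile.

Left molecule, `c1ccc([N-:4][N+:9]#[CH:8])cc1`: a phenyl ring stands on N4, N4 carries the formal negative charge and is bonded to N9, N9 carries the formal positive charge and is joined by a triple bond to C8, and C8 has one hydrogen. Right molecule, `c1coc([C:6]#[N:5])n1`: a five-membered ring with one oxygen and one nitrogen, and on its carbon between those two atoms the cyano group, with C6 triple-bonded to N5. Across the arrow, `c1ccc(-[n:4]2[n:9][cH:8][n:5][c:6]2-c2ncco2)cc1` has a new five-membered ring made of N4, N9, C8, N5 and C6. The phenyl ring is still on N4, the oxygen-containing ring is still on C6, and C8 keeps its hydrogen. The new ring as drawn carries no formal charge. Two bonds form: C8-N5 and N4-C6. C8-N5 joins the carbon end of the left molecule to the nitrogen of the cyano group. N4-C6 joins the nitrogen bearing the phenyl ring to the cyano carbon. C8-N9 and N5-C6, both drawn triple on the left, are ring bonds on the right.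

Conventions for everything from here on. Energies are given in electronic energy at B3LYP-D3(BJ)/def2-SVP in the gas phase, unless something else is named, and a barrier is counted from the complex of the two partners. For the bonds, by bond order is meant the Wiberg bond order in the IAO basis.

The new ring needs C8-N5 and N4-C6, and the path has to say how. Where does the transition state lie? The transition state comes at 25% of the stretch of the path in which the bonds change. How far have the bond changes come there? Judged by how far the bond changes have come at the transition state, 18% on average (under 40% early, over 60% late), the transition state is early; the per cent of the stretch says where it lies on the way, which is another measure. For C8-N5 and N4-C6 at the saddle point, at 25% of the stretch of the path in which the bonds change the electronic energy at B3LYP-D3(BJ)/def2-SVP in the gas phase is 12.8 kcal/mol above the complex of the two partners, with C8-N5 at 2.06 Å (bond order 0.32), N4-C6 at 2.40 Å (0.16). The calculation gives a 12.8 kcal/mol barrier in electronic energy above the complex of the two partners at B3LYP-D3(BJ)/def2-SVP in the gas phase. Right beside it stands a 14.6 kcal/mol barrier in electronic energy above the complex of the two partners at ωB97M-V/def2-TZVP//B3LYP-D3(BJ)/def2-SVP in the gas phase.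

Do C8-N5 and N4-C6 change together or one after the other? Along the path C8-N5 changes before N4-C6. In the calculation, C8-N5 is half changed at 42% of the stretch of the path in which the bonds change, and N4-C6 is half changed at 67% of that stretch. The path runs in one stage.

Next, C8 and N4 once more, each with its new partner: at 75% of the stretch of the path in which the bonds change the electronic energy at B3LYP-D3(BJ)/def2-SVP in the gas phase is 28.5 kcal/mol below the complex of the two partners, with C8-N5 at 1.39 Å (bond order 1.18), N4-C6 at 1.84 Å (0.76). At 75% of that stretch the path is not yet at its end: the energy there lies 44.9 kcal/mol above the minimum at the product end of the path. For the whole step the calculation finds a reaction energy in electronic energy between the minima at the two ends of the path at B3LYP-D3(BJ)/def2-SVP in the gas phase that comes to -73.4 kcal/mol.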